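What could the forecaster see, and what could it not? It could see the structures and the bonds that change, but it could see no number of the calculation: no energy, no distance, no bond order. The reaction in front of it was `[N-:7]=[N+:4]=[O:3].CNC(=O)[CH:6]=[CH2:2]>>CNC(=O)[C@@H:6]1[O:3][N:4]=[N:7][CH2:2]1`. As drawn, from left to right, this step is a 1,3-dipolar cycloaddition of nitrous oxide to an alkene. Partner A is `[N-:7]=[N+:4]=[O:3]`, which bears O3, N4 and N7, and partner B is `[CH2:2]=[CH:6]C(=O)NC`, which bears C2 and C6.

What can be read from the drawing alone? Two bonds form, O3-C6 and N7-C2, and they close a five-membered ring of O3, N4, N7, C2 and C6. The methylamide group stands on C6, and C2 is a methylene end.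

Everything past that drawing is inference, so each inference needs a test. The forecaster thought nitrous oxide a reluctant dipole. The forecaster reasoned that its linear structure must bend before it can bond at both ends. That bending should cost energy, and the barrier should carry that cost. The forecaster argued that the amide group makes C2 the electrophilic end of the alkene and that N7 is the nucleophilic end of partner A, but the second claim is probably mistaken, as the nucleophilic end of nitrous oxide is usually taken to be the oxygen. On the forecaster's premise, the O3 end should be weakly nucleophilic, so O3-C6 should stand at a greater distance than N7-C2 at the transition state. Both forming bonds should still be long at that point. The forecaster judged that the transition state would be central.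

Now to what only a calculation can supply. What does a finished bond look like here? The new ring provides the yardstick, with an N7-C2 distance of 1.47 Å at the product end of the path and an O3-C6 distance of 1.43 Å. And how long are these bonds at the saddle point? The optimised structure has an N7-C2 distance of 1.93 Å at the transition state. The forecast of 2.15 Å for N7-C2 is 0.22 Å longer than the calculated value. The other forming bond shows an O3-C6 distance of 2.12 Å. The forecast of 2.40 Å for O3-C6 is 0.28 Å longer than the calculated value.

A distance alone leaves open how much bonding is present, so a second measure is needed. The charges are IAO charges and the bond orders are of Wiberg's kind, in the IAO basis, at B3LYP-D3(BJ)/def2-SVP. The forming bonds carry a bond order of 0.49 for N7-C2 at the transition state and a bond order of 0.32 for O3-C6. The bonds already there in the two molecules have to be checked as well, and they stand at a bond order of 1.40 for O3-N4, a bond order of 1.45 for C6-C2 and a bond order of 2.07 for N7-N4. How far have the new bonds travelled? N7-C2 has covered 49% of the way to its product bond order, and O3-C6 has covered 33% of the way to its product bond order. On average the two forming bonds stand at 41% of their change in bond order. Where, then, does the saddle point lie on the way from one side to the other? The blind forecast that the transition state would be central holds: this is a central transition state. And how many stages does the path have? Along the path the bonds change in one stage.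

What happens to the charge on the two alkene carbons? The calculation sets -0.19 e on C6 at the reactant end of the path beside -0.13 e on C6 at the transition state. For the other alkene carbon it sets -0.24 e on C2 at the reactant end of the path beside -0.24 e on C2 at the transition state.

Which pairing of frontier orbitals lies closer? That takes the levels of both molecules. One molecule brings the HOMO of partner A at -9.4 eV at B3LYP-D3(BJ)/def2-SVP and the LUMO of partner A at -0.5 eV at B3LYP-D3(BJ)/def2-SVP. The other brings the HOMO of partner B at -6.9 eV at B3LYP-D3(BJ)/def2-SVP and the LUMO of partner B at -1.0 eV at B3LYP-D3(BJ)/def2-SVP. The gap from the HOMO of partner A to the LUMO of partner B at B3LYP-D3(BJ)/def2-SVP, 8.4 eV, is larger than the gap from the HOMO of partner B to the LUMO of partner A at B3LYP-D3(BJ)/def2-SVP, 6.4 eV.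

The remaining question is the energy, and an energy means nothing until its convention is stated. Energies are given in electronic energy at ωB97M-V/def2-TZVP//B3LYP-D3(BJ)/def2-SVP in the gas phase and a barrier is counted from the separated molecules, unless something else is named. Does the step pay at all? The overall balance comes to a reaction energy of -14.0 kcal/mol in electronic energy between the separate, relaxed molecules of the two sides at ωB97M-V/def2-TZVP//B3LYP-D3(BJ)/def2-SVP in the gas phase. And how high is the pass between the two sides? The path crosses a barrier that comes to 27.8 kcal/mol in electronic energy above the separated molecules at ωB97M-V/def2-TZVP//B3LYP-D3(BJ)/def2-SVP in the gas phase. The blind forecast of 27.5 kcal/mol for the barrier in electronic energy above the separated molecules at ωB97M-V/def2-TZVP//B3LYP-D3(BJ)/def2-SVP in the gas phase lies 0.3 kcal/mol under the calculated value and counts as a hit.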